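Start with the groups on and next to the reacting atoms, as drawn in `O=[CH:1]O.C[C:2](O)=[C:7](C)C>>C[C:2](O)([C:1](=O)O)[CH:7](C)C`. A class here gathers steps in which the same bonds change; in this step a carbon-carbon bond forms, a carbon-hydrogen bond forms, a carbon-hydrogen bond breaks and a carbon-carbon double bond becomes a single bond; its fellow members are steps that start from two molecules, from a public data set, recomputed here. In the steps of one class the same bonds change and the same ones share an atom; the members have at most 10 non-hydrogen atoms.

`O=[CH:1]O` is formic acid. Its carbon, C1, carries a carbonyl oxygen, a hydroxyl group and the hydrogen H1. The partner, `C[C:7](C)=[C:2](C)O`, is an enol with five carbons, and its double bond joins C2 to C7. C2 carries a hydroxyl group and a methyl group. C7 carries two methyl groups and has no hydrogen of its own. Both molecules are neutral as drawn.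

Four bonds change in this one step. H1 passes from carbon to carbon: C1-H1 breaks and C7-H1 forms. The acid carbon attaches to the enol carbon that holds the hydroxyl group, as C2-C1 forms, and C2-C7 drops to a single bond. At the saddle point the reacting atoms C1, H1, C7 and C2 form a ring of four atoms.

The two reactants end as one molecule, `C[CH:7](C)[C:2](C)(O)[C:1](=O)O`, a carboxylic acid with six carbons. C2 now bears the carboxylic acid group beside its hydroxyl and methyl groups, and C7 now bears the former H1 beside its two methyl groups.

The geometries come from B3LYP-D3(BJ)/def2-SVP; the barriers, electronic energies in the gas phase, count from the separated molecules. At M06-2X/def2-TZVP this step's barrier is 57.2 kcal/mol, at ωB97M-V/def2-TZVP 56.0 kcal/mol: a move by -1.2 kcal/mol. Among the 86 steps of its class computed alike the median move is -0.3 kcal/mol; between -1.8 kcal/mol and +0.8 kcal/mol lie eight of ten: this step lies inside that span. The class's median move is small, -0.3 kcal/mol, so it is the allowance that counts; for a next step of this class computed alike, add the class's median to its barrier at M06-2X/def2-TZVP and allow 1.5 kcal/mol either way for the barrier at ωB97M-V/def2-TZVP: of the steps counted, eight of ten or more bear that out. Left as it stands, this step's 57.2 kcal/mol at M06-2X/def2-TZVP lies 1.2 kcal/mol from its barrier at ωB97M-V/def2-TZVP; once the median is added the distance is 0.9 kcal/mol (the sum: 56.9 kcal/mol): within the allowance. This step is itself among the 86 steps counted.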